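The forecaster could see the drawn structures, the bonds that change, the level and the medium of the calculation, and it could see no computed number. The step as drawn is `CC[N@H+:4](C1(COc2cccnc2)CC1)[C@:5](Oc1ccccc1)(OC(C)(C)C)[O-:8].c1[c:9](=[O:3])[nH:2]ccc1>>c1cccc(O[C@@:5]([OH:8])([N:4](CC)C2(CC2)COc2cnccc2)OC(C)(C)C)c1.c1c[n:2][c:9]([OH:3])cc1`. The step is a proton relay by way of 2-pyridone that turns a zwitterionic tetrahedral adduct into the neutral form. In the drawing, N4 bears H4 and a positive charge, and O8 on C5 bears a negative charge. The pyridone has H2 on N2 and O3 double-bonded to C9. In the products, the former H2 sits on O8 and the former H4 sits on O3. The bonds O8-H2 and H4-O3 form, while N4-H4 and N2-H2 break.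

The forecaster reasoned that charge separation across one carbon should be very costly in the gas phase. It argued that neutralising this charge should release a great deal of energy. The forecaster concluded that such an exothermic transfer should have an early transition state and a barrier to match. The forecaster assumed a tight ion-pair-like arrangement of the two molecules. Zero-point loss in the two stretching modes should offset part of the electronic barrier in free energy, and some reorganisation around the ammonium should add to the cost.

For the geometry, the forecaster reasoned that the alkoxide O8 should be the strongest base present. The forecaster expected H2 to move first, because the ring nitrogen proton should be polarised towards O8 before any transfer. O8-H2 should then be nearly formed at the transition state. It reasoned that O3 should become a much better base once H2 has left, since the ring would then resemble a pyridone anion. H4 should therefore move second in the same event and stand roughly central between N4 and O3.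

Behind both energies and geometries stands the neural network potential OrbMol v2. The measure is gas-phase free energy (298 K and 1 atm, Grimme's treatment of low modes), from the path's first minimum; at the start of the path the molecules form a single complex. This step has a 4.0 kcal/mol barrier, and the blind guess of 3.5 kcal/mol for the barrier was 0.5 kcal/mol too low. The start is one located arrangement of the partners, in one conformer, which need not be the lowest.

The Wiberg bond orders were taken from GFN2-xTB. Among the bonds between heavy atoms, the computation finds C5-O8 with a bond order of 1.07 in the transition structure, N4-C5 with a bond order of 0.85 and O3-C9 with a bond order of 1.29. For H2, the computed structures have N2-H2 at 1.04 Å in the path's first minimum and N2-H2 at 1.57 Å in the transition structure. Beside these stand N2-H2 with a bond order of 0.17 and O8-H2 with a bond order of 0.68. On O8, the optimised geometries show an O8-H2 separation of 0.99 Å in the path's last minimum and O8-H2 at 1.04 Å at the saddle point. The forecast of 1.10 Å for O8-H2 ended up 0.06 Å too long.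

Next comes H4, with an N4-H4 distance of 1.04 Å at the start of the path and N4-H4 at 1.19 Å at the transition state. Its two bonds carry N4-H4 with a bond order of 0.55 and H4-O3 with a bond order of 0.33. On O3, the computation shows H4-O3 at 1.00 Å at the product end of the path and H4-O3 at 1.33 Å in the transition state. The guess of 1.35 Å for H4-O3 was 0.02 Å too long. The potential was trained to match ωB97M-V with def2-TZVPD. The energy of the saddle point was lowered by three tenths of a kcal/mol, to agree with DFT on similar steps.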